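On seeing `[N:7]1(CCCCC1)C1CC2C[C@H](O)[C@@H](O)CC=2C1.Fc1ccc(cc1)[CH2:6][Br:5]>>c1cc(ccc1F)[CH2:6][N+:7]1(C2CC3=C(C[C@@H]([C@H](C3)O)O)C2)CCCCC1.[Br-:5]`, the forecaster reasoned that N7 would attack C6 from the back and expel bromide in a single move. As drawn, the step is an SN2 attack on an alkyl halide by a tertiary amine. What can be read off the drawing before anything is estimated? N7 is the nitrogen of a six-membered ring and carries no hydrogen. C6 is a methylene joined to the fluorinated ring and to Br5. In the product N7 bears a positive charge and Br5 stands apart as bromide. N7-C6 forms and C6-Br5 breaks.

What has to be known before a barrier can be named? The forecaster reasoned that the benzylic position should help C6 and that bromide should leave readily. It reasoned that joining two molecules into one should add a free-energy cost on top of the electronic barrier.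

And what should the two changing bonds look like at the saddle point? The forecaster reasoned that two neutral molecules would become a cation and an anion. It concluded that the transition state would be late and strongly polar, with much charge on the departing bromide. The forecaster expected C6-Br5 to be strongly stretched for that reason. It judged N7 to be a fully substituted amine with a somewhat difficult approach to C6. The forecaster expected N7-C6 to stay fairly long for a forming bond.

Those are expectations, so what can test them? A neural network potential named OrbMol v2 gave energies and coordinates. The zero is the separated molecules, with gas-phase free energy (1 atm, 298 K, low modes after Grimme), if nothing else is said.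

How high is the climb? The step has a 24.2 kcal/mol barrier. The blind guess of 27.0 kcal/mol for the barrier lies 2.8 kcal/mol over the calculated value. One initial conformer stands behind the barrier.

What angle do the three reacting atoms make? The optimised structure has N7-C6-Br5 at 158° at the saddle point.

What can be said of each bond on its own? Wiberg bond orders and charges come from GFN2-xTB. Take the bond that forms. The saddle point carries an N7-C6 bond order of 0.30 in the transition structure. For comparison, the product has N7-C6 of length 1.53 Å at the product end. The computed saddle point has N7-C6 at 2.11 Å in the transition structure. The guess of 2.10 Å for N7-C6 is 0.01 Å shorter than the calculated value.

And the bond that breaks? Here the computation yields a C6-Br5 bond order of 0.44. The reactant side has C6-Br5 measuring 1.98 Å at the start of the path. The saddle point has a C6-Br5 length of 2.63 Å in the transition state. The guess of 2.55 Å for C6-Br5 is 0.08 Å shorter than the calculated value. The potential approximates ωB97M-V/def2-TZVPD.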